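`CC(C)=[C:7]=[C:6](N)[C-:2]=[NH2+:8]`

The bond to be made is C7-C2, and nothing has to be broken outright. In the starting material `CC(C)=[C:7]=[C:6](N)[C-:2]=[NH2+:8]`, C7 is the central carbon of a cumulated pair of double bonds: on one side it carries the carbon with the two methyl groups, on the other it is doubly bonded to C6. C6 bears an amino group and is singly bonded to C2. C2 is drawn with a negative formal charge and a double bond to N8, which is drawn with the positive one. C7 and C2 are both attached to C6, so joining them closes a ring of three carbons, and the product is `CC(C)=[C:7]1[C:2]([NH2:8])=[C:6]1N`. The rest of the bookkeeping can be read off the two drawings. C7-C6 drops to a single bond. C2-C6 rises to a double bond. C2-N8 drops to a single bond, which leaves N8 as an ordinary amino group and removes both formal charges. The double bond from C7 to the carbon with the two methyl groups stays where it is, now outside the ring. At the saddle point the reacting atoms C7, C6 and C2 form a ring of three atoms.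

For somebody who wants to use such a result, the questions are practical. How high is the climb from the open chain to that saddle point? How much energy separates the two ends of the path? And how much does each number move when another level is applied to the same optimised structures?

A word on the convention comes before any energy: barriers are counted from the minimum at the reactant end of the path; unless something else is named they are given in electronic energy, in the gas phase, at B3LYP-D3(BJ)/def2-SVP. For the climb, the calculation gives a barrier in electronic energy above the minimum at the reactant end of the path at B3LYP-D3(BJ)/def2-SVP in the gas phase that comes to 11.1 kcal/mol. For the ring closure as a whole it gives a reaction energy of -14.1 kcal/mol in electronic energy between the minima at the two ends of the path at B3LYP-D3(BJ)/def2-SVP in the gas phase.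

The nearest relative by name is the same level with its dispersion term taken away. There the calculation gives a barrier in electronic energy above the minimum at the reactant end of the path at B3LYP/def2-SVP//B3LYP-D3(BJ)/def2-SVP in the gas phase that comes to 10.9 kcal/mol. As for the term itself, at B3LYP-D3(BJ)/def2-SVP, in electronic energy, the D3(BJ) dispersion term moves the barrier, counted from the minimum at the reactant end of the path, by 0.2 kcal/mol, which counts as about the same. The accompanying result is a reaction energy of -14.1 kcal/mol in electronic energy between the minima at the two ends of the path at B3LYP/def2-SVP//B3LYP-D3(BJ)/def2-SVP in the gas phase.

Next come the two levels with a different name and a different basis set. One of them yields a barrier in electronic energy above the minimum at the reactant end of the path at M06-2X/def2-TZVP//B3LYP-D3(BJ)/def2-SVP in the gas phase that comes to 12.8 kcal/mol. Against the starting level, in electronic energy in the gas phase, the change from B3LYP-D3(BJ)/def2-SVP to M06-2X/def2-TZVP//B3LYP-D3(BJ)/def2-SVP raises the barrier, counted from the minimum at the reactant end of the path, by 1.7 kcal/mol. For the closure it yields a reaction energy of -16.1 kcal/mol in electronic energy between the minima at the two ends of the path at M06-2X/def2-TZVP//B3LYP-D3(BJ)/def2-SVP in the gas phase.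

The remaining level yields a barrier in electronic energy above the minimum at the reactant end of the path at ωB97M-V/def2-TZVP//B3LYP-D3(BJ)/def2-SVP in the gas phase that comes to 13.8 kcal/mol. With it goes a reaction energy of -10.7 kcal/mol in electronic energy between the minima at the two ends of the path at ωB97M-V/def2-TZVP//B3LYP-D3(BJ)/def2-SVP in the gas phase. As for the barrier's shift, in electronic energy in the gas phase, the change from B3LYP-D3(BJ)/def2-SVP to ωB97M-V/def2-TZVP//B3LYP-D3(BJ)/def2-SVP raises the barrier, counted from the minimum at the reactant end of the path, by 2.8 kcal/mol.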